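`C[N+:1](C)([C@@H:4](c1ccccc1F)[CH:8]=[CH2:2])[O-:3]>>C[N:1](C)[O:3][CH2:2]/[CH:8]=[CH:4]/c1ccccc1F`

`CC[C@H:4]([CH:8]=[CH2:2])[N+:1](C)(C)[O-:3]>>CC/[CH:4]=[CH:8]/[CH2:2][O:3][N:1](C)C`

Read from left to right, both reactions drawn here are of one class: each is a [2,3]-Meisenheimer rearrangement of an allylic amine oxide.

Same in both: an amine oxide with N1 carrying two methyl groups, O3 and C4, a formal plus charge on N1 and a formal minus charge on O3. C4 is a stereocentre and also bears a vinyl group, with C8 as its inner carbon and C2 as its terminal methylene. The bond changes are shared too: C2-O3 forms and C4-N1 breaks. C8-C4 rises to a double bond and C2-C8 drops to a single bond. The nitrogen-oxygen bond stays in place.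

The one change is the remaining group on C4, so it sits directly on a reacting atom, at one end of the breaking bond. In the 2-fluorophenyl member, that group is a benzene ring joined to C4 through one ring carbon, with fluorine on the adjacent ring carbon. In the ethyl member, it is a two-carbon chain joined to C4 through its methylene.

Both products are neutral: N1 keeps its two methyl groups and is bound to O3, O3 is bound to C2, and C2 sits on a trans alkene between C8 and C4. C4 still carries the 2-fluorophenyl group or the ethyl group.

The energies in both media rest on the geometries optimised in the gas phase; the kind of energy and the level stay the same throughout: electronic energy, at B3LYP-D3(BJ)/def2-SVP; either member's barrier starts from the reactant at its lowest located minimum; no lower barrier is named where the two lie within 1.0 kcal/mol.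

The barriers in the gas phase are 6.3 kcal/mol for the 2-fluorophenyl member and 10.6 kcal/mol for the ethyl member; the gap is 4.3 kcal/mol, and the lower barrier is the 2-fluorophenyl member's.

In a conductor-like polarizable continuum model of acetonitrile the calculation gives 8.2 kcal/mol for the 2-fluorophenyl member and 14.8 kcal/mol for the ethyl member; the gap is 6.6 kcal/mol, and the lower barrier is the 2-fluorophenyl member's.

Set against the gas phase, the conductor-like model of acetonitrile moves the 2-fluorophenyl member's barrier by +1.9 kcal/mol and the ethyl member's by +4.2 kcal/mol; taken as the ethyl member's barrier less the 2-fluorophenyl member's, the gap is +4.3 kcal/mol in the gas phase and +6.6 kcal/mol in the conductor-like model of acetonitrile, a move of 2.3 kcal/mol.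

Among 196 counted pairs that 103 reactions of the class form, the median size of a barrier's move is 4.2 kcal/mol, that of a gap's move 0.8 kcal/mol; 1.4 kcal/mol or less is the move of eight gaps in ten; of the 110 pairs whose gap is called in the gas phase, the order in the conductor-like model of acetonitrile is the same in 99, the reverse in none and too close to call in 11; the class's count takes in this pair too.

With a further pair of the class in view, carry the gap over from the gas phase to the conductor-like model of acetonitrile unchanged and allow 1.4 kcal/mol, which covers eight cases of ten; the barriers themselves move at least twice as far: 4.2 kcal/mol in the median against 0.8 kcal/mol; these numbers are on the change of medium alone, not on how true the continuum model is.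

This pair's own move of the gap, 2.3 kcal/mol, lies beyond the 1.4 kcal/mol that covers eight cases of ten; and the order stands: the lower barrier is the 2-fluorophenyl member's in the gas phase and in the conductor-like model of acetonitrile.

How often such an estimate holds was counted on some computed cases of the class; for further cases it may hold less often.

Outside that comparison, on the same geometries, the more reliable ωB97M-V/def2-TZVP gives gas-phase barriers of 15.7 kcal/mol for the 2-fluorophenyl member and 21.1 kcal/mol for the ethyl member.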